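`COC(=O)Oc1cccc[c:2]1[O:7][C:3](SC)=[S:4]>>COC(=O)Oc1cccc[c:2]1[S:4][C:3](SC)=[O:7]`

`CS[C:3](=[S:4])[O:7][c:2]1ccccc1-c1ccc(Br)cc1>>CS[C:3]([S:4][c:2]1ccccc1-c1ccc(Br)cc1)=[O:7]`

Each of the two reactions drawn here, read from left to right, is a 1,3 shift of an aryl group from oxygen to sulfur in O-aryl thiono compounds.

The two reactions differ in one group on one ring carbon: the methoxycarbonyloxy member carries a methoxycarbonyloxy group there, and the 4-bromophenyl member carries a 4-bromophenyl group. Each reactant is built on a benzene ring whose carbon C2 bears O7. O7 is joined to the thiocarbonyl carbon C3, which is double-bonded to S4 and also bears a methylthio group. In the methoxycarbonyloxy member, the changed group is attached to the ring through an oxygen atom, and that oxygen is bonded to a carbonyl carbon bearing a methoxy group. In the 4-bromophenyl member, the changed group is a second benzene ring, attached directly by a carbon-carbon bond, with bromine on the carbon opposite that link. In both members, the changed group stands on the ring carbon next to C2: it sits next to a reacting atom, on no atom that forms or breaks a bond. The drawn bond changes are common to both reactions. C2-S4 forms and C2-O7 breaks. O7-C3 rises to a double bond, and C3-S4 drops to a single bond. Each product has S4 bonded to the ring at C2, and its C3 is a carbonyl carbon bearing O7, S4 and the methylthio group.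

Gaps of 1.0 kcal/mol or less are left uncalled; all barriers here are electronic energies in the gas phase; one set of geometries, from B3LYP-D3(BJ)/def2-SVP, serves both levels; for either member a barrier is the height above the reactant at its lowest located minimum.

At B3LYP/def2-SVP the barrier is 41.8 kcal/mol for the methoxycarbonyloxy member and 40.1 kcal/mol for the 4-bromophenyl member: the two lie 1.7 kcal/mol apart, and the 4-bromophenyl member has the lower barrier.

The barriers at B3LYP-D3(BJ)/def2-SVP are 42.5 kcal/mol for the methoxycarbonyloxy member and 40.8 kcal/mol for the 4-bromophenyl member: the two lie 1.7 kcal/mol apart, and the 4-bromophenyl member has the lower barrier.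

The barriers move by +0.7 kcal/mol for the methoxycarbonyloxy member and by +0.7 kcal/mol for the 4-bromophenyl member between B3LYP/def2-SVP and B3LYP-D3(BJ)/def2-SVP: taken as the 4-bromophenyl member's barrier less the methoxycarbonyloxy member's, the gap is -1.7 kcal/mol before the change and after, the same to the tenth.

With 160 pairs of 145 reactions of this class counted, by size, the median move is 0.3 kcal/mol for a barrier and 0.1 kcal/mol for a gap, and eight gaps of ten move by 0.5 kcal/mol or less; taken over the 48 pairs whose gap is called at B3LYP/def2-SVP: the same order at B3LYP-D3(BJ)/def2-SVP in 39, the other order in none, too close to call in 9; the class's count takes in this pair too.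

Where a further pair of the class comes in, the gap at B3LYP-D3(BJ)/def2-SVP is usually found within 0.5 kcal/mol of the gap at B3LYP/def2-SVP; a single barrier is another matter: its median move, 0.3 kcal/mol, is at least twice the gap's, 0.1 kcal/mol; these numbers leave aside how near either level comes to the truth.

Here the gap moves by 0.0 kcal/mol, which is within the allowance of 0.5 kcal/mol; and the order stands: the lower barrier is the 4-bromophenyl member's at B3LYP/def2-SVP and at B3LYP-D3(BJ)/def2-SVP.

How often such an estimate holds was counted on some computed cases of the class; for further cases it may hold less often.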